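`N#CC[N:2]=[N+:3]=[N-:4].CC[C:1](C)=[CH2:8]`

Notes to self, read off the drawing. On the alkene side, C1 carries a methyl group and an ethyl group, and its neighbour C8 is a plain methylene end with two hydrogens and no carbon substituent. On the azide side, N2 carries the cyanomethyl group, a methylene link with the cyano group at its end. N3 and N4 carry no substituent.

The azide is `N#CC[N:2]=[N+:3]=[N-:4]`, a chain of three nitrogens running N2, N3, N4, with a formal plus charge on N3 and a formal minus charge on N4. The alkene is `CC[C:1](C)=[CH2:8]`, a neutral hydrocarbon of five carbons with its double bond between C1 and C8.

In this step N2-C1 forms, joining the substituted nitrogen to the substituted alkene carbon, and N4-C8 forms, joining the other end of the azide to the methylene end. In the same step C1-C8 drops to a single bond and N2-N3 drops to a single bond. The link between N3 and N4 is drawn as a double bond in the azide and again in the product. Every atom of both molecules stays on board.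

The product is `CC[C@@:1]1(C)[N:2](CC#N)[N:3]=[N:4][CH2:8]1`, a triazoline with no formal charges. Its ring has five members. Going round it: C1, N2, N3, N4, C8, and back to C1. The methyl and ethyl groups both stay on C1, which is now a ring carbon with four different neighbours, drawn as one configuration. The cyanomethyl group stays on N2, which is now a ring nitrogen with three single bonds. The cyano group lies outside the ring, drawn the same as in the azide. C8 is a ring methylene between C1 and N4.

47 reactions that we have computed ourselves make up a card of this reaction's class: each, as drawn, a 1,3-dipolar cycloaddition of an azide to an alkene, each with a path that joins its two ends; all of them are computed here along the path that bonds the substituted carbon of the alkene to the substituted nitrogen of the azide, and pair an azide with a 1,1-disubstituted alkene. At ωB97M-V/def2-TZVP//B3LYP-D3(BJ)/def2-SVP in the gas phase, all energies are electronic; a barrier counts from the separated molecules. Eight of ten barriers of the card lie between 16.1 kcal/mol and 21.1 kcal/mol; the median is 18.1 kcal/mol. Tried on its own members, each left out in turn, the median of the others misses the calculated barrier by 2.1 kcal/mol on the mean; 57% of these estimates lie within two kcal/mol. Left out in its turn, this reaction is given 18.1 kcal/mol. The barrier from the calculation itself is 18.6 kcal/mol. Among the card's barriers this one lies inside the span that holds eight of ten. The estimate came out 0.5 kcal/mol too low, a miss smaller than the card's mean error of 2.1 kcal/mol. At the saddle point, N2-C1 measures 2.15 Å to 2.27 Å in eight of ten of the card's reactions, 2.20 Å by the card's estimate and 2.25 Å in the calculation; N4-C8 measures 1.99 Å to 2.12 Å in eight of ten of the card's reactions, 2.06 Å by the card's estimate and 2.11 Å in the calculation. Judged by how far the bond changes have come, the transition state is early.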